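As drawn, the case concerns one reaction, `C1CC1[N+:6](=[CH2:7])[O-:2].C[C:5](C)=[CH:3]C(F)F>>C[C:5]1(C)[O:2][N:6](C2CC2)[CH2:7][C@@H:3]1C(F)F`, and a single variation of it. The nitrone `[CH2:7]=[N+:6]([O-:2])C1CC1` has a cyclopropyl group on N6, a bare methylene end at C7 and its oxygen at O2. The alkene `C[C:5](C)=[CH:3]C(F)F` has two methyl groups on C5, while C3 bears one hydrogen and a difluoromethyl group, joined through a saturated carbon. In the second member, the alkene is `C[C:5](C)=[CH:3]C(=O)C(F)(F)F`: the group on C3 is now trifluoroacetyl, which places a carbonyl carbon directly on C3 and a trifluoromethyl group beyond it. Two bonds form, C7-C3 and O2-C5, and the C3-C5 and N6-C7 double bonds each drop to a single bond. The one change thus stands on an atom that gains a bond, and one bond away from C5, the atom that gains the other.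

The forecaster reasoned that O2 would attack C5 where a nucleophile attacks a conjugated ketone. It thought that negative character at C3 would spread onto the carbonyl. The forecaster argued that the trifluoromethyl group would make this alkene a very strong acceptor. The difluoromethyl group was thought to withdraw only inductively and to be unable to delocalize charge. The forecaster concluded that the trifluoroacetyl member should have the lower barrier by a clear gap.

Here the level is ωB97M-V/def2-TZVP//B3LYP-D3(BJ)/def2-SVP in the gas phase, energies are told in electronic energy and a barrier is measured from the separated molecules, save where something else is named. Each member's transition state is the exo one; the endo paths are not compared here. The blind forecast that the trifluoroacetyl member would have the lower barrier holds: the barrier in electronic energy above the separated molecules at ωB97M-V/def2-TZVP//B3LYP-D3(BJ)/def2-SVP in the gas phase for the difluoromethyl member, 13.1 kcal/mol, is higher than that for the trifluoroacetyl member, 7.7 kcal/mol. As to the size of the difference, the blind forecast of 5.0 kcal/mol for the gap by which the trifluoroacetyl member would lie below the other, both barriers taken in electronic energy above the separated molecules at ωB97M-V/def2-TZVP//B3LYP-D3(BJ)/def2-SVP in the gas phase, came out 0.4 kcal/mol too small, which counts as a hit. Put from one member to the other, the barrier in electronic energy above the separated molecules at ωB97M-V/def2-TZVP//B3LYP-D3(BJ)/def2-SVP in the gas phase of the trifluoroacetyl member lies 5.4 kcal/mol below that of the difluoromethyl member.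

What, then, do the two transition states look like? The varied group stands on C3. The bond to inspect next is C7-C3. In the optimised structures, C7-C3 at the transition state of the difluoromethyl member, 2.21 Å, is shorter than that bond at the transition state of the trifluoroacetyl member, 2.26 Å. The other new bond ends at C5, one bond from the group. For this bond, O2-C5 at the transition state of the trifluoroacetyl member, 1.90 Å, is shorter than that bond at the transition state of the difluoromethyl member, 2.14 Å.

By bond order is meant the Wiberg bond order in the IAO basis, at B3LYP-D3(BJ)/def2-SVP. Taking the two forming bonds as a pair, the mean share of their change in bond order that the two forming bonds have made at the transition state of the difluoromethyl member, 36%, is smaller than that at the transition state of the trifluoroacetyl member, 43%. C7-C3 and O2-C5 are about equally far along at the transition state of the difluoromethyl member. On how evenly the bonds change, the synchronicity at the transition state of the difluoromethyl member, 0.96, is larger than that at the transition state of the trifluoroacetyl member, 0.80. As for the position along the path, the transition state of the difluoromethyl member is early, and the transition state of the trifluoroacetyl member is central.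

The step ends at the rings `CC1(C)ON(C2CC2)C[C@@H]1C(F)F` and `CC1(C)ON(C2CC2)C[C@H]1C(=O)C(F)(F)F`. For these end points, the reaction energy in electronic energy between the separate, relaxed molecules of the two sides at ωB97M-V/def2-TZVP//B3LYP-D3(BJ)/def2-SVP in the gas phase for the trifluoroacetyl member, -33.2 kcal/mol, is higher than that for the difluoromethyl member, -38.8 kcal/mol.

Does the O2-C5 distance at the transition state go along with the barrier here?

In this pair the lower barrier in electronic energy above the separated molecules at ωB97M-V/def2-TZVP//B3LYP-D3(BJ)/def2-SVP in the gas phase goes with the shorter O2-C5 distance at the transition state.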